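In `COC(=O)c1ccc([C:1]#[N+:8][N-:4][C:7](OC)=[O:3])cc1>>COC(=O)c1ccc(-[c:1]2[o:3][c:7](OC)[n:4][n:8]2)cc1`, one bond has to be made and none has to be broken as drawn: C1-O3 forms and joins the two ends of a chain of five atoms. That chain runs from C1 through N8 and N4 to C7 and ends at O3. The reactant is neutral overall and carries two formal charges, a positive one on N8 and a negative one on N4. C1 is the carbon of the triple bond to N8, and it bears a benzene ring. A methoxycarbonyl group stands on that benzene ring, para to C1. N8 carries no group of its own, and N4 has C7 as its only substituent. C7 is the carbonyl carbon of a second methoxycarbonyl group: it bears a methoxy group and is doubly bonded to O3, the carbonyl oxygen. In the same step, C7-O3 drops to a single bond and N4-C7 rises to a double bond, while C1-N8 goes from the triple bond of the reactant to a double bond. The product is a neutral molecule with a new five-membered ring of C1, O3, C7, N4 and N8, in which O3 bears both carbons and both formal charges are gone.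
A card (the numbers of one class's reactions, counted together) of this reaction's class rests on 31 reactions that we have computed ourselves; each is, as drawn, a ring closure of an N-acyl nitrile imine to a 1,3,4-oxadiazole; without exception they start from a nitrile imine with a methoxycarbonyl group on the end nitrogen and a carbon group on the nitrile carbon. Electronic energies throughout, at ωB97M-V/def2-TZVP//B3LYP-D3(BJ)/def2-SVP in the gas phase; barriers are measured from the minimum at the reactant end of the path. Eight of ten barriers of the card lie between 6.4 kcal/mol and 7.9 kcal/mol; the median is 7.0 kcal/mol. Tried on its own members, each left out in turn, the median of the others misses the calculated barrier by 0.6 kcal/mol on the mean; 90% of these estimates lie within two kcal/mol. The card's estimate for this reaction, made without it, comes to 7.0 kcal/mol. Computed, this reaction's barrier comes to 7.1 kcal/mol. Among the card's barriers this one lies inside the span that holds eight of ten. Estimate and calculation lie 0.1 kcal/mol apart, the estimate too low; on the mean the card errs by 0.6 kcal/mol, so this miss is the smaller. At the saddle point, the card has C1-O3 between 2.17 Å and 2.24 Å in eight of ten reactions and estimates 2.23 Å; calculated: 2.23 Å.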